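`CN(C)C(=O)[C:5]1=[CH:9][C@@H:6]([SiH3:2])[CH:7]=[CH:1]1`

A silyl group on C6 and a dimethylamide group on C5 are the two substituents of the five-membered carbon ring in `CN(C)C(=O)[C:5]1=[CH:9][C@@H:6]([SiH3:2])[CH:7]=[CH:1]1>>CN(C)C(=O)[C:5]1=[CH:1][C@H:7]([SiH3:2])[CH:6]=[CH:9]1`. As drawn, from left to right, this step is a [1,5]-sigmatropic shift of a silyl group around a cyclopentadiene ring. The reactant, `CN(C)C(=O)[C:5]1=[CH:9][C@@H:6]([SiH3:2])[CH:7]=[CH:1]1`, is a ring of five carbons with two double bonds, C5-C9 and C7-C1, and the single bond C1-C5 joins them. C6 links C9 and C7; it is the saturated ring carbon and bears one hydrogen beside silicon, held by the bond Si2-C6. C5 carries the dimethylamide group through its carbonyl carbon and bears no hydrogen, whereas C1, C7 and C9 each bear one. Silicon carries three hydrogens, and these stay on it. Between the reactant and the product, the bond Si2-C6 breaks and the bond Si2-C7 forms. Within the ring, C7-C1 drops to a single bond and C5-C9 drops to a single bond. C1-C5 rises to a double bond and C6-C9 rises to a double bond. The ring bond joining the two silicon-bearing positions is drawn single on both sides. The product, `CN(C)C(=O)[C:5]1=[CH:1][C@H:7]([SiH3:2])[CH:6]=[CH:9]1`, has silicon on C7, which is now the saturated ring carbon and keeps its hydrogen, and C6 keeps its hydrogen as a member of the new double bond to C9. The dimethylamide group stays on C5, now double-bonded to C1. In each structure one ring carbon lies between the silicon-bearing carbon and C5: C9 in the reactant, C1 in the product. Counted from the reactant at its lowest located minimum: electronic energies, gas phase, geometries from B3LYP-D3(BJ)/def2-SVP throughout. The barrier of this step: 13.9 kcal/mol at B3LYP-D3(BJ)/def2-SVP; 13.7 kcal/mol at B3LYP-D3(BJ)/def2-TZVP; the move, -0.2 kcal/mol. The class's own record, 212 steps computed alike: a median move of -0.1 kcal/mol, eight of ten from -0.5 kcal/mol to +0.3 kcal/mol: this step lies inside that span. Between B3LYP-D3(BJ)/def2-SVP and B3LYP-D3(BJ)/def2-TZVP the class's median move is small, -0.1 kcal/mol: on a next step of this class computed alike it is the allowance that counts: 0.4 kcal/mol around the barrier at B3LYP-D3(BJ)/def2-SVP with the median added, as in eight of ten or more of these steps. For this step too the sum came within the allowance: 13.8 kcal/mol, 0.1 kcal/mol from its barrier at B3LYP-D3(BJ)/def2-TZVP.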